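`C=C/C(C)=[C:2](\[NH+:1]1CCCC1)[O-:9].[OH2:5]`

C2 carries two heteroatoms and a double bond to a neighbouring carbon, which bears a methyl group and a vinyl group. O9 sits on C2 with a formal negative charge. N1 also sits on C2; it stands in a saturated ring, holds H1 and bears a formal positive charge. The second molecule is water, with O5 and H5. The step as drawn is `C=C/C(C)=[C:2](\[NH+:1]1CCCC1)[O-:9].[OH2:5]>>C=C/C(C)=[C:2](\[N:1]1CCCC1)[OH:9].[OH2:5]`.

As drawn, from left to right, this step is a proton transfer step of an addition of a nitrogen nucleophile to a heterocumulene (the proton moves in the zwitterion over one relay molecule).

Two bonds form, H1-O5 and O9-H5, and two break, H1-N1 and O5-H5. In the product both formal charges are gone: N1 is neutral, O9 holds the former H5, and water has H1 in the place of the former H5. How high is the saddle point of this exchange? How far does that number move with the kind of energy, with the level and with the medium?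

Unless something else is named, barriers are counted from the separated molecules and given in electronic energy, in a conductor-like polarizable continuum model of water, at ωB97M-V/def2-TZVP//B3LYP-D3(BJ)/ma-def2-SVP (with p functions on hydrogen); the geometries were optimised in that medium too. The calculation gives the step a barrier of 5.5 kcal/mol above the separated molecules, in electronic energy at ωB97M-V/def2-TZVP//B3LYP-D3(BJ)/ma-def2-SVP (with p functions on hydrogen) in a conductor-like polarizable continuum model of water. With zero-point energy the step shows a barrier of 4.9 kcal/mol above the separated molecules, in electronic energy with zero-point energy at ωB97M-V/def2-TZVP//B3LYP-D3(BJ)/ma-def2-SVP (with p functions on hydrogen) in a conductor-like polarizable continuum model of water. Enthalpy gives a barrier of 3.3 kcal/mol above the separated molecules, in enthalpy at ωB97M-V/def2-TZVP//B3LYP-D3(BJ)/ma-def2-SVP (with p functions on hydrogen) in a conductor-like polarizable continuum model of water. Free energy gives a barrier of 16.2 kcal/mol above the separated molecules, in free energy (harmonic, 1 atm) at ωB97M-V/def2-TZVP//B3LYP-D3(BJ)/ma-def2-SVP (with p functions on hydrogen) in a conductor-like polarizable continuum model of water.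

The treatment of low modes after Grimme places each vibration's entropy between that of a harmonic oscillator and that of a free rotor, closer to the rotor the softer the vibration, while zero-point energy and enthalpy stay harmonic. That treatment gives a barrier of 15.5 kcal/mol above the separated molecules, in free energy (low modes after Grimme, 1 atm) at ωB97M-V/def2-TZVP//B3LYP-D3(BJ)/ma-def2-SVP (with p functions on hydrogen) in a conductor-like polarizable continuum model of water. The other standard state gives a barrier of 14.3 kcal/mol above the separated molecules, in free energy (harmonic, 1 M) at ωB97M-V/def2-TZVP//B3LYP-D3(BJ)/ma-def2-SVP (with p functions on hydrogen) in a conductor-like polarizable continuum model of water. With low modes after Grimme it gives a barrier of 13.6 kcal/mol above the separated molecules, in free energy (low modes after Grimme, 1 M) at ωB97M-V/def2-TZVP//B3LYP-D3(BJ)/ma-def2-SVP (with p functions on hydrogen) in a conductor-like polarizable continuum model of water.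

What do other levels give for the same structures? On the geometries optimised at B3LYP-D3(BJ)/ma-def2-SVP (with p functions on hydrogen), the saddle point's and those of the minima on both sides, the barrier in electronic energy above the separated molecules in a conductor-like polarizable continuum model of water comes to 3.9 kcal/mol at B3LYP-D3(BJ)/ma-def2-SVP (with p functions on hydrogen), 4.8 kcal/mol at M06-2X/def2-TZVP, 4.2 kcal/mol at PBE0-D3(BJ)/def2-TZVP and 5.5 kcal/mol at ωB97M-V/def2-TZVP.

The last question concerns the medium, and three settings stand side by side. In the first, going from the gas phase to a conductor-like polarizable continuum model of dichloromethane at B3LYP-D3(BJ)/ma-def2-SVP (with p functions on hydrogen), both on the geometries optimised in a conductor-like polarizable continuum model of water, in electronic energy, raises the barrier, counted from the separated molecules, by 9.9 kcal/mol. In the second, going from the gas phase to a conductor-like polarizable continuum model of acetonitrile at B3LYP-D3(BJ)/ma-def2-SVP (with p functions on hydrogen), both on the geometries optimised in a conductor-like polarizable continuum model of water, in electronic energy, raises the barrier, counted from the separated molecules, by 11.1 kcal/mol. In the third, going from the gas phase to a conductor-like polarizable continuum model of water at B3LYP-D3(BJ)/ma-def2-SVP (with p functions on hydrogen), both on the geometries optimised in a conductor-like polarizable continuum model of water, in electronic energy, raises the barrier, counted from the separated molecules, by 11.3 kcal/mol.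

Where does the step lead? The step has a -0.4 kcal/mol reaction energy between the minima at the two ends of the path, in electronic energy at B3LYP-D3(BJ)/ma-def2-SVP (with p functions on hydrogen) in a conductor-like polarizable continuum model of water. It has a -2.1 kcal/mol reaction energy between the minima at the two ends of the path, in electronic energy at ωB97M-V/def2-TZVP//B3LYP-D3(BJ)/ma-def2-SVP (with p functions on hydrogen) in a conductor-like polarizable continuum model of water.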